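`C[C:1](=O)[C@@:8]1(C)[CH:7]=[CH:3][C:2](c2ccoc2)=[CH:4]1`

The bonds to be made and broken are C1-C4 and C1-C8, in the step drawn as `C[C:1](=O)[C@@:8]1(C)[CH:7]=[CH:3][C:2](c2ccoc2)=[CH:4]1>>C[C:1](=O)[C@H:4]1[C:8](C)=[CH:7][CH:3]=[C:2]1c1ccoc1`. C1 is the carbonyl carbon of the acetyl group. In the reactant it is bonded to C8, the ring carbon that also bears a methyl group; in the product it is bonded to C4, which carries a hydrogen atom. The five-membered ring stays intact, and a furan ring stands on C2 on both sides. The double bonds of the ring move with the acyl group: C8-C7 rises to a double bond and C2-C3 rises to a double bond, while C4-C2 drops to a single bond and C3-C7 drops to a single bond. As drawn, from left to right, this step is a [1,5]-sigmatropic shift of an acyl group around a cyclopentadiene ring.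

All of this comes from the drawing and carries no energy. How high is the saddle point between these two structures? And once a number stands, what does it count: which kind of energy, which level of theory? One saddle point can carry several correct barriers, and this discussion goes through those at hand, one setting at a time.

A convention comes first: what follows is electronic energy at ωB97M-V/def2-TZVP on geometries from B3LYP-D3(BJ)/def2-SVP in the gas phase, with each barrier counted from the reactant at its lowest located minimum, wherever nothing else is named. On that footing the step has a 22.0 kcal/mol barrier above the reactant at its lowest located minimum, in electronic energy at ωB97M-V/def2-TZVP//B3LYP-D3(BJ)/def2-SVP in the gas phase.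

The kinds of energy come next. The ladder starts with a 21.0 kcal/mol barrier above the reactant at its lowest located minimum, in electronic energy with zero-point energy at ωB97M-V/def2-TZVP//B3LYP-D3(BJ)/def2-SVP in the gas phase. Then comes a 20.8 kcal/mol barrier above the reactant at its lowest located minimum, in enthalpy at ωB97M-V/def2-TZVP//B3LYP-D3(BJ)/def2-SVP in the gas phase. The free energy of activation is the difference in Gibbs free energy between the saddle point and the reactant, the quantity that enters a rate expression. For this step the calculation finds a 21.7 kcal/mol barrier above the reactant at its lowest located minimum, in free energy (harmonic, 1 atm) at ωB97M-V/def2-TZVP//B3LYP-D3(BJ)/def2-SVP in the gas phase. The treatment of the low modes brings a 21.4 kcal/mol barrier above the reactant at its lowest located minimum, in free energy (low modes after Grimme, 1 atm) at ωB97M-V/def2-TZVP//B3LYP-D3(BJ)/def2-SVP in the gas phase. The standard state comes last, with a 21.7 kcal/mol barrier above the reactant at its lowest located minimum, in free energy (harmonic, 1 M) at ωB97M-V/def2-TZVP//B3LYP-D3(BJ)/def2-SVP in the gas phase and a 21.4 kcal/mol barrier above the reactant at its lowest located minimum, in free energy (low modes after Grimme, 1 M) at ωB97M-V/def2-TZVP//B3LYP-D3(BJ)/def2-SVP in the gas phase.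

The same passage between kinds has a counterpart at the level that supplied the geometries. For zero-point energy, at B3LYP-D3(BJ)/def2-SVP in the gas phase, electronic energy with zero-point energy in place of electronic energy moves the barrier, counted from the reactant at its lowest located minimum, by 1.0 kcal/mol: the two values count as about the same. For enthalpy, at B3LYP-D3(BJ)/def2-SVP in the gas phase, enthalpy in place of electronic energy lowers the barrier, counted from the reactant at its lowest located minimum, by 1.2 kcal/mol. For free energy, at B3LYP-D3(BJ)/def2-SVP in the gas phase, free energy (harmonic, 1 atm) in place of electronic energy moves the barrier, counted from the reactant at its lowest located minimum, by 0.3 kcal/mol: the two values count as about the same.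

Now the structures stay and the method is exchanged. Keeping the structures of the saddle point and of the minima on both sides as B3LYP-D3(BJ)/def2-SVP gave them, the barrier in electronic energy above the reactant at its lowest located minimum in the gas phase is 18.8 kcal/mol at B3LYP-D3(BJ)/def2-SVP, 19.8 kcal/mol at M06-2X/6-31G(d), 17.5 kcal/mol at PBE0-D3(BJ)/def2-TZVP, 20.7 kcal/mol at ωB97X-D/def2-SVP and 22.0 kcal/mol at ωB97M-V/def2-TZVP. Taken singly, in electronic energy in the gas phase, the change from B3LYP-D3(BJ)/def2-SVP to PBE0-D3(BJ)/def2-TZVP//B3LYP-D3(BJ)/def2-SVP lowers the barrier, counted from the reactant at its lowest located minimum, by 1.3 kcal/mol. In the same comparison, in electronic energy in the gas phase, the change from B3LYP-D3(BJ)/def2-SVP to ωB97X-D/def2-SVP//B3LYP-D3(BJ)/def2-SVP raises the barrier, counted from the reactant at its lowest located minimum, by 1.9 kcal/mol.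

What remains is where the step leads: the cyclopentadiene `C[C:1](=O)[C@H:4]1[C:8](C)=[CH:7][CH:3]=[C:2]1c1ccoc1`, with the acetyl group on C4 and the methyl group on C8. The step comes with a -6.6 kcal/mol reaction energy between the minima at the two ends of the path, in electronic energy at B3LYP-D3(BJ)/def2-SVP in the gas phase. The same step carries a -5.1 kcal/mol reaction energy between the minima at the two ends of the path, in electronic energy at ωB97M-V/def2-TZVP//B3LYP-D3(BJ)/def2-SVP in the gas phase.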